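`C[c:11]1[n:5][n:9][cH:3][n:10][n:1]1.CC(=O)N[C:4](C)=[CH2:6]>>CC(=O)N[C@@:4]1(C)[C@:11]2(C)[N:5]=[N:9][C@@H:3]([N:10]=[N:1]2)[CH2:6]1`

`C[c:11]1[n:5][n:9][cH:3][n:10][n:1]1.C[C:4](C)=[CH2:6]>>C[C@:11]12[N:5]=[N:9][C@H:3]([N:10]=[N:1]1)[CH2:6][C:4]2(C)C`

The pair shown is made of two reactions of a single class: each time, from left to right as drawn, a Diels-Alder reaction of an azine with an alkene or allene.

The acetamido member and the methyl member share their azine: a six-membered ring of four nitrogens and two carbons, with a methyl group on C11 and a hydrogen on C3. Round the ring, the atoms are C11, N5, N9, C3, N10 and N1. Each left-hand side holds this ring and a separate alkene, whose double bond joins C4 to the terminal methylene carbon C6. Each right-hand side is one bridged bicyclic molecule: C11 and C3 are the bridgeheads, linked by three two-atom bridges, N5 and N9, N1 and N10, C4 and C6. Two bonds form in both reactions, C11-C4 and C3-C6. C4-C6 drops to a single bond. N1-N10 and N5-N9 each rise to a double bond, while C11-N1, C11-N5, N10-C3 and N9-C3 each drop to a single bond. The one changed group is on C4: an acetamido group, joined through its nitrogen, in the acetamido member, and a methyl group in the methyl member. On the left-hand side it stands on the alkene carbon C4; on the right-hand side it stands on that same atom, now a ring carbon bonded to C11 and C6. Either way, it sits directly on an atom whose bonds change.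

Reaction energies are ranked with their signs, the more negative being the lower, and not ranked at 1.0 kcal/mol or less apart; the reaction energies compared come from the single level B3LYP-D3(BJ)/def2-SVP, for the gas phase; structures are not part of the comparison: reactants and products are those of B3LYP-D3(BJ)/def2-SVP, and so are the harmonic frequencies; a reaction energy is, for both members, the difference between the separate, relaxed molecules of the two sides, left-hand side subtracted from right-hand side; free energy is meant at 298.15 K, with each molecule as an ideal gas at 1 atm; where two molecules become one, the free motion of two is traded for vibration in one, and the entropy so lost puts the reaction energy in free energy above the electronic one. In electronic energy the reaction energy of the acetamido member is -17.8 kcal/mol and that of the methyl member -19.8 kcal/mol: a difference of 2.0 kcal/mol, and the methyl member lies lower. In free energy, 2.1 kcal/mol is computed as the reaction energy of the acetamido member, 0.0 kcal/mol as that of the methyl member; the difference comes to 2.1 kcal/mol, and the lower value belongs to the methyl member. On paper, the methyl member's reaction forwards and the acetamido member's backwards add up to an exchange, whose energy is the methyl member's reaction energy less the acetamido member's. From electronic energy to free energy, +19.9 kcal/mol is the shift of the acetamido member's reaction energy and +19.8 kcal/mol that of the methyl member's; with its sign, the difference is -2.0 kcal/mol before and -2.1 kcal/mol after the change, 0.1 kcal/mol apart. For 319 counted pairs from 277 reactions of the class, signs aside, the median is 18.9 kcal/mol for a reaction energy's shift and 0.6 kcal/mol for a difference's change, and 1.1 kcal/mol bounds the change in eight pairs out of ten; 233 pairs can be ranked in electronic energy, and in free energy the ranking is unchanged in 213, reversed in none and lost, as too close, in 20; this pair is one of the pairs counted for the class. If a further pair from the class is to be judged, no correction is applied: the difference in electronic energy is taken over in free energy, and eight times out of ten that misses by 1.1 kcal/mol or less; the ranking is kept in 213 of 233 ranked pairs; single reaction energies are shifted at least twice as much, 18.9 kcal/mol against 0.6 kcal/mol in the median; the counts compare one setting with the other and give no verdict on the harmonic treatment. In this pair the difference changes by 0.1 kcal/mol, within the rule's 1.1 kcal/mol; in electronic energy as in free energy, the lower reaction energy belongs to the methyl member.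

How often such an estimate holds was counted on some computed cases of the class; for further cases it may hold less often.

With the geometries unchanged, a better level, ωB97M-V/def2-TZVP, gives electronic reaction energies of -22.8 kcal/mol for the acetamido member and -23.6 kcal/mol for the methyl member. By those values the two reaction energies are too close to rank. In free energy, by the same corrections as above, they become -2.9 kcal/mol for the acetamido member and -3.8 kcal/mol for the methyl member, so there the two reaction energies are too close to rank. In free energy the step for the acetamido member is therefore downhill, not uphill.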